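The bonds change in a ring of five atoms at the transition state, and the reaction as drawn names them: `c1csc([C:4]#[N+:8][O-:3])c1.C[C:2]([N+](=O)[O-])=[CH2:7]>>C[C@:2]1([N+](=O)[O-])[C:4](c2cccs2)=[N:8][O:3][CH2:7]1`.

What does each molecule bring to that ring? `[O-:3][N+:8]#[C:4]c1cccs1` brings C4, N8 and O3. A thiophene ring sits on C4, a triple bond joins C4 to N8, and O3 is bonded to N8. N8 carries a positive formal charge and O3 a negative one. `[CH2:7]=[C:2](C)[N+](=O)[O-]` brings C2 and C7, joined by a double bond. C2 bears a methyl group and a nitro group, and C7 is a methylene end.

What has to change between the two sides? Two bonds form: C4-C2 and O3-C7. C2-C7 drops to a single bond. C4-N8 is drawn triple on the left and double on the right. The product holds a five-membered ring of C4, N8, O3, C7 and C2, with the thiophene ring on C4 and both the methyl and the nitro group on C2. As drawn, from left to right, this step is a 1,3-dipolar cycloaddition of a nitrile oxide to an alkene.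

Which level supplied the structures? The saddle point and the minima on both sides were optimised at B3LYP-D3(BJ)/def2-SVP, in gas phase. Every other level here is a single point on those geometries.

How high is the barrier on its home ground, and what separates the two sides? What follows is electronic energy at B3LYP-D3(BJ)/def2-SVP in the gas phase, with each barrier counted from the separated molecules, wherever nothing else is named. The calculation gives this step a barrier of 5.5 kcal/mol in electronic energy above the separated molecules at B3LYP-D3(BJ)/def2-SVP in the gas phase. Between reactants and product stands a reaction energy of -40.5 kcal/mol in electronic energy between the separate, relaxed molecules of the two sides at B3LYP-D3(BJ)/def2-SVP in the gas phase.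

What does the next single-point level give? The step now carries a barrier of 13.8 kcal/mol in electronic energy above the separated molecules at B3LYP/6-31G(d)//B3LYP-D3(BJ)/def2-SVP in the gas phase. Its two sides are separated by a reaction energy of -34.8 kcal/mol in electronic energy between the separate, relaxed molecules of the two sides at B3LYP/6-31G(d)//B3LYP-D3(BJ)/def2-SVP in the gas phase. Going from B3LYP-D3(BJ)/def2-SVP to B3LYP/6-31G(d)//B3LYP-D3(BJ)/def2-SVP, in electronic energy in the gas phase, raises the barrier, counted from the separated molecules, by 8.3 kcal/mol.

And the remaining single-point level? Here the step carries a barrier of 9.0 kcal/mol in electronic energy above the separated molecules at PBE0-D3(BJ)/def2-TZVP//B3LYP-D3(BJ)/def2-SVP in the gas phase. Reactants and product are separated by a reaction energy of -43.1 kcal/mol in electronic energy between the separate, relaxed molecules of the two sides at PBE0-D3(BJ)/def2-TZVP//B3LYP-D3(BJ)/def2-SVP in the gas phase. Going from B3LYP-D3(BJ)/def2-SVP to PBE0-D3(BJ)/def2-TZVP//B3LYP-D3(BJ)/def2-SVP, in electronic energy in the gas phase, raises the barrier, counted from the separated molecules, by 3.5 kcal/mol.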